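Which groups sit on the reacting atoms of `C[CH2:7][C@H:9](C=O)[N+:5](C)(C)[O-:8]>>C/[CH:7]=[CH:9]/C=O.C[N:5](C)[OH:8]`? C9 bears three groups besides its own hydrogen: the formyl group, the nitrogen N5 and the neighbouring carbon C7, and it is a stereocentre as drawn. C7 is a methylene carbon: it bears a methyl group, the hydrogen H7 and a second hydrogen. N5 bears two methyl groups and the oxygen O8 as well as C9, and it carries a formal plus charge. O8 is bonded to N5 alone and carries a formal minus charge.

Where is the hydrogen, and where can it go? O8 holds no hydrogen of its own. Reading along the bonds, H7 is joined to C7, C7 to C9, C9 to N5 and N5 to O8, so H7 and O8 are the two ends of one short chain of atoms.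

What stands on the right of the arrow? Two neutral molecules stand there. The unsaturated aldehyde `C/[CH:7]=[CH:9]/C=O` keeps the formyl group on C9 and the methyl group on C7, and the two carbons are now joined by a double bond. The stereocentre at C9 is gone. The hydroxylamine `C[N:5](C)[OH:8]` keeps the two methyl groups on N5, and O8 now bears the former H7. Neither N5 nor O8 carries a formal charge any more.

What has to change between the two sides? One bond forms and two break. O8 takes up H7 from C7, and C9 parts from N5. The two carbons that lose these partners, C7 and C9, end up sharing a second bond. All of this belongs to the same step, and the net charge is zero on both sides of the arrow.

How high is the saddle point between these two ends of the path?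

Energies are electronic, at B3LYP-D3(BJ)/def2-SVP; the barrier is counted from the minimum at the reactant end of the path; each number in a solvent rests on single points at the gas-phase geometries and is set against the gas phase; 0.5 kcal/mol or less counts as about the same. For this step the calculation finds a barrier of 9.0 kcal/mol in the gas phase. For acetonitrile, the conductor-like model raises the barrier by 3.5 kcal/mol; SMD raises it by 2.6 kcal/mol. For toluene, the conductor-like model raises the barrier by 1.9 kcal/mol; SMD raises it by 0.7 kcal/mol. Of the two solvents in the conductor-like model, acetonitrile gives the higher barrier, by 1.6 kcal/mol.

And what of the atoms at which the bonds change?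

By charge is meant the IAO charge. The named atoms are the hydrogen H7, the carbons C7 and C9, the nitrogen N5 and the oxygen O8 as drawn: H7-O8 forms, H7-C7 breaks, C9-N5 breaks and C7-C9 rises to a double bond. The named atoms bear 0.24 e less charge, whatever its sign, at the transition state than at the reactant end of the path. Of every 100 steps computed alike whose named atoms bear over 0.10 e less charge, signs aside, at the transition state, acetonitrile in the conductor-like model lowers the barrier in 31, leaves it about the same in 35 and raises it in 34: this step is one of the 34 with the higher barrier; in SMD acetonitrile raises this step's barrier. On the same geometries the more reliable ωB97M-V/def2-TZVP puts this step's gas-phase barrier about 13 kcal/mol higher than B3LYP-D3(BJ)/def2-SVP does, which would make it about 22 kcal/mol.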